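`C=CC[N+:6](=[CH2:4])[O-:2].O=C1OC[CH:3]=[CH:5]1`

The ring of atoms in which the bonds change holds five members, C4, N6, O2, C5 and C3, and they carry these labels in the reaction as drawn: `C=CC[N+:6](=[CH2:4])[O-:2].O=C1OC[CH:3]=[CH:5]1>>C=CC[N:6]1[CH2:4][C@H:3]2COC(=O)[C@H:5]2[O:2]1`. As drawn, from left to right, this step is a 1,3-dipolar cycloaddition of a nitrone to an alkene.

On the left stands the nitrone `C=CC[N+:6](=[CH2:4])[O-:2]`. N6 carries an allyl group and a formal positive charge, O2 carries a formal negative charge, and C4 is a bare methylene end, double-bonded to N6. Its partner is the butenolide `O=C1[CH:5]=[CH:3]CO1`, a five-membered unsaturated lactone with its ring double bond at C3-C5. C5 is the alkene carbon attached to the lactone carbonyl. C3 is the alkene carbon on the side of the ring methylene that leads to the ring oxygen. Each alkene carbon bears one hydrogen.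

On the right stands one molecule, `C=CC[N:6]1[CH2:4][C@H:3]2COC(=O)[C@H:5]2[O:2]1`. Two bonds are new there: C4-C3 forms between the methylene end and the alkene carbon, and O2-C5 forms between the oxygen and the carbon attached to the carbonyl. C4-N6 drops to a single bond, and C3-C5 drops to a single bond. The formal charges on N6 and O2 are gone from the drawing. The new five-membered ring is an isoxazolidine, and it shares C3-C5 with the lactone. C3 and C5 are stereocentres in the product, each drawn with a set configuration.

Throughout this class two molecules become one; for both reaction energies the reactant side's energy is taken off the product side's: a difference between the separate, relaxed molecules of the two sides; everything here is at B3LYP-D3(BJ)/def2-SVP in the gas phase, the geometries and harmonic frequencies too; free energies are for ideal gases at 298.15 K, each species at 1 atm. The correction of this step is +16.9 kcal/mol: its reaction energy is -27.2 kcal/mol in electronic energy and -10.3 kcal/mol in free energy. The entropy term alone comes to +13.7 kcal/mol: the product is one molecule where two moved and turned freely, and that motion is now vibration; the rest of the correction, +3.2 kcal/mol, is zero-point energy and thermal enthalpy. Taking every class together, over 22,021 computed steps in which two molecules become one, none larger than 28 non-hydrogen atoms, the corrections have their median at +18.1 kcal/mol; +16.1 kcal/mol to +19.7 kcal/mol holds four in five; a step of an unknown class can go by this: add 18.1 kcal/mol to its electronic reaction energy, give or take 2.0 kcal/mol. That margin comes from the classes counted, most of them cycloadditions, and does not hold for every class: many steps that join two molecules add only about 15 kcal/mol. Set apart as this class, 493 counted steps show a median correction of +17.5 kcal/mol, with +16.6 kcal/mol to +18.5 kcal/mol for four in five; the step told here stands inside that range. The finer rule puts the reaction energy in free energy of a further step of the class at its electronic reaction energy plus 17.5 kcal/mol, margin 1.0 kcal/mol, as far as that range reaches from the median; the margins told here describe the correction's spread, not the reaction energy's accuracy. For this step the count of molecules alone leads to -9.1 kcal/mol, the calculation to -10.3 kcal/mol: a gap of 1.2 kcal/mol, inside the count's margin of 2.0 kcal/mol. By the class's rule the estimate is -27.2 kcal/mol plus 17.5 kcal/mol, or -9.7 kcal/mol: a gap of 0.6 kcal/mol to the computed -10.3 kcal/mol, inside that rule's margin of 1.0 kcal/mol; here the class's rule comes nearer.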